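A methyl group, a fluorinated phenyl group and a sulfone all sit on one ring, and the drawing has them in plain view: `C[C@H:5]1[CH:9]=[C:7](c2ccc(F)cc2)[CH2:2][S:8]1(=O)=O>>C/[CH:5]=[CH:9]\[C:7](c1ccc(F)cc1)=[CH2:2].O=[S:8]=O`. The step drawn here, read from left to right, is a cheletropic loss of sulfur dioxide from a 3-sulfolene to a diene.

The reactant `C[C@H:5]1[CH:9]=[C:7](c2ccc(F)cc2)[CH2:2][S:8]1(=O)=O` is a five-membered ring of four carbons and one sulfur. S8 carries two doubly bonded oxygens and is held in the ring by two carbons, C2 and C5. C2 is a methylene carbon: it bears two hydrogens and has S8 on one side and C7 on the other. C5 bears one hydrogen and the methyl group, and it is a stereocentre as drawn. Its other ring neighbour is C9, which bears one hydrogen. The ring's one double bond is C9-C7. C7 has no hydrogen; it bears the phenyl group, whose fluorine stands at the para position. That phenyl group therefore sits on a carbon next to C2, while the methyl group sits on C5 itself.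

Two bonds break, C5-S8 and C2-S8, and these are the two bonds that tie the sulfur to carbon. No bond forms between atoms that were apart in the reactant; the other changes are changes of order along the carbons C5, C9, C7 and C2, which stay joined in that sequence. C9-C7 drops to a single bond. C5-C9 rises to a double bond, and C7-C2 rises to a double bond.

The ring is gone. What is new in the diene `[CH2:2]=[C:7](/[CH:9]=[CH:5]\C)c1ccc(F)cc1` is its pair of double bonds, C5-C9 and C7-C2: C2 is now a terminal methylene, and C5 is no longer a stereocentre, with the methyl group drawn cis to C7 across the new double bond. S8 keeps its two oxygens and bears no carbon, as sulfur dioxide `O=S=O`.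

Both barriers count from the reactant at its lowest located minimum, at B3LYP-D3(BJ)/def2-SVP, with geometries and harmonic frequencies of that level, as an ideal gas at 298.15 K and 1 atm; in this class one molecule passes through the saddle point. The Gibbs free energy of activation is the electronic barrier plus the changes in zero-point energy and thermal enthalpy, plus the entropy term, which is minus the temperature times the change in entropy. In electronic energy 23.8 kcal/mol, in free energy 21.3 kcal/mol: this reaction's correction comes to -2.5 kcal/mol. One molecule keeps its translation and nearly all its rotation: the entropy term alone comes to -0.8 kcal/mol. In the 488 reactions counted for this class the median correction is -2.6 kcal/mol, four in five from -3.3 kcal/mol to -1.8 kcal/mol; here it lies inside that range. Taking 2.6 kcal/mol off the electronic barrier of each of these reactions gave the one in free energy to within 0.8 kcal/mol in at least four cases in five: the margin to keep. Here: 23.8 kcal/mol less 2.6 kcal/mol leaves 21.2 kcal/mol, against 21.3 kcal/mol computed: 0.1 kcal/mol apart, inside the margin. This step's electronic barrier is better taken from ωB97M-V/def2-TZVP, which on the same geometries gives 38.3 kcal/mol.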